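Question: given `C[C:3]([CH:1]=[CH2:4])=[CH2:2]` and `Fc1cccc(C[CH:8]=[O:7])c1`, by which paths can these two molecules join into a ring, and what does the calculation say of their transition states and barriers?

In the hydrocarbon, C3 carries the methyl group and stands between C2 and C1, and C1 is bonded to C4, with C2 and C4 as the two methylene ends. In the aldehyde, C8 carries O7 by a double bond, one hydrogen, and a methylene group that leads to the fluorinated aryl ring. Two new bonds must form, one to C8 and one to O7, and each must start from a methylene end. The meta paths join C2 to C8 and C4 to O7, as in `C[C:3]([CH:1]=[CH2:4])=[CH2:2].Fc1cccc(C[CH:8]=[O:7])c1>>C[C:3]1=[CH:1][CH2:4][O:7][C@@H:8](Cc2cccc(F)c2)[CH2:2]1`. The para paths join C4 to C8 and C2 to O7, as in `C[C:3]([CH:1]=[CH2:4])=[CH2:2].Fc1cccc(C[CH:8]=[O:7])c1>>C[C:3]1=[CH:1][CH2:4][C@H:8](Cc2cccc(F)c2)[O:7][CH2:2]1`. In both connections a six-membered ring closes, C8-O7 drops to a single bond, C2-C3 and C1-C4 drop to single bonds, and C3-C1 rises to a double bond. Each connection comes in an endo and an exo form, and all four transition states have a ring of six reacting atoms. The four paths are endo meta, exo meta, endo para and exo para.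

The forecaster reasoned that the carbonyl group would be polarized, with C8 poor in electrons and O7 rich in them. It reasoned that the regiochemistry would be set by where the diene was most nucleophilic. The forecaster thought that the methyl group on C3 would push electron density toward C2. The forecaster expected that C2 would bond to C8 and that O7 would close onto C4. The forecaster expected that the two meta paths would sit below the two para paths. Within each connection it judged that the aryl ring would gain an attractive contact in the endo form. The forecaster expected that endo would edge below exo in both connections, by a gap small beside the one between meta and para. The forecaster expected that the barriers would rise in the order endo meta, exo meta, endo para, exo para.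

Unless the sentence names something else, read every energy as electronic energy at ωB97M-V/def2-TZVP on geometries from B3LYP-D3(BJ)/def2-SVP in the gas phase and every barrier as measured from the separated molecules. The blind forecast that the barriers would rise in the order the endo meta path, the exo meta path, the endo para path and the exo para path holds as far as the calculation tells them apart: in rising order of the barrier in electronic energy above the separated molecules at ωB97M-V/def2-TZVP//B3LYP-D3(BJ)/def2-SVP in the gas phase: the exo meta path, 24.1 kcal/mol, and the endo meta path, 24.6 kcal/mol, and the endo para path, 24.6 kcal/mol, about the same; the exo para path, 26.3 kcal/mol.

By bond order is meant the Wiberg bond order in the IAO basis, at B3LYP-D3(BJ)/def2-SVP. With that meaning settled, how far have the forming bonds come at the four transition states? The transition state is central in all four paths.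

Take the endo meta path, which joins C2 to C8 and C4 to O7. C2-C8 has covered 49% of the way to its product bond order at the transition state of the endo meta path, and C4-O7 has covered 34% of the way to its product bond order. On average the two forming bonds stand at 41% of their change in bond order, and the structure carries a synchronicity of 0.82 at the transition state of the endo meta path.

The exo meta path forms the same two bonds. C2-C8 has covered 48% of the way to its product bond order at the transition state of the exo meta path, and C4-O7 has covered 32% of the way to its product bond order. At the transition state of the exo meta path, C4-O7 is less advanced than C2-C8. On average the two forming bonds stand at 40% of their change in bond order at the transition state of the exo meta path, and the structure carries a synchronicity of 0.81 at the transition state of the exo meta path.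

The endo para path joins C4 to C8 and C2 to O7. C4-C8 has covered 48% of the way to its product bond order at the transition state of the endo para path, and C2-O7 has covered 34% of the way to its product bond order. On average the two forming bonds stand at 41% of their change in bond order, and the structure carries a synchronicity of 0.83 at the transition state of the endo para path.

The exo para path forms this same pair of bonds. C4-C8 has covered 47% of the way to its product bond order at the transition state of the exo para path, and C2-O7 has covered 35% of the way to its product bond order. On average the two forming bonds stand at 41% of their change in bond order, and the structure carries a synchronicity of 0.86 at the transition state of the exo para path.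

With the four structures described, the barriers can be set against one another. Three pairings remain to be made, each with the exo meta path as reference. Within the meta connection, the barrier in electronic energy above the separated molecules at ωB97M-V/def2-TZVP//B3LYP-D3(BJ)/def2-SVP in the gas phase of the endo meta path and that of the exo meta path lie 0.5 kcal/mol apart, which counts as about the same. Across the two connections, the barrier in electronic energy above the separated molecules at ωB97M-V/def2-TZVP//B3LYP-D3(BJ)/def2-SVP in the gas phase of the endo para path and that of the exo meta path lie 0.5 kcal/mol apart, which counts as about the same, and the exo meta path and the endo para path lie too close to name a winner. For the remaining pairing, the barrier in electronic energy above the separated molecules at ωB97M-V/def2-TZVP//B3LYP-D3(BJ)/def2-SVP in the gas phase of the exo para path lies 2.2 kcal/mol above that of the exo meta path. Over the whole series the calculation comes to a range of 2.2 kcal/mol between the lowest and the highest value of the barrier in electronic energy above the separated molecules at ωB97M-V/def2-TZVP//B3LYP-D3(BJ)/def2-SVP in the gas phase in the series.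

What of the products of the four paths? In rising order of the reaction energy in electronic energy between the separate, relaxed molecules of the two sides at ωB97M-V/def2-TZVP//B3LYP-D3(BJ)/def2-SVP in the gas phase: the endo meta path, -29.2 kcal/mol, and the exo meta path, -29.2 kcal/mol, and the endo para path, -29.1 kcal/mol, and the exo para path, -28.9 kcal/mol, about the same.

A second set of barriers remains, taken from the geometry step itself. One such value is a barrier on the exo meta path of 17.7 kcal/mol in electronic energy above the separated molecules at B3LYP-D3(BJ)/def2-SVP in the gas phase. Beside it stands a barrier on the endo para path of 16.7 kcal/mol in electronic energy above the separated molecules at B3LYP-D3(BJ)/def2-SVP in the gas phase. Next comes a barrier on the endo meta path of 18.6 kcal/mol in electronic energy above the separated molecules at B3LYP-D3(BJ)/def2-SVP in the gas phase. The set closes with a barrier on the exo para path of 19.5 kcal/mol in electronic energy above the separated molecules at B3LYP-D3(BJ)/def2-SVP in the gas phase.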